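`[CuH:3]<-1(<-[CH:4](=[CH2:1]1)CN(c1c(C)c(nc(n1)C)C(c1c(cc(cc1C)C)C)=O)CC=C)<-[C]1N(C=CN1c1c(cc(C)cc1C)C)c1c(cc(cc1C)C)C`

Next to copper I find H3, an alkene held side-on through C4 and C1, and a further ligand beside them. I write the whole step down before I judge anything. `[CuH:3]<-1(<-[CH:4](=[CH2:1]1)CN(c1c(C)c(nc(n1)C)C(c1c(cc(cc1C)C)C)=O)CC=C)<-[C]1N(C=CN1c1c(cc(C)cc1C)C)c1c(cc(cc1C)C)C>>[Cu:3](<-[C]1N(c2c(cc(cc2C)C)C)C=CN1c1c(C)cc(cc1C)C)[CH2:1][CH2:4]CN(c1c(C)c(C(=O)c2c(C)cc(C)cc2C)nc(n1)C)CC=C`

The ligands on Cu3 at the start include a dimesityl imidazolylidene carbene. That ligand stays on Cu3 from the start to the end, and I set it aside for now. I turn to the alkene. C1 is its end carbon, a bare methylene. C4 is its inner carbon, and it carries a chain. That chain ends in a nitrogen with an allyl group and an aromatic ring, and the ring bears an aryl ketone. The step is the shift of a hydride from copper to the inner carbon of a bound alkene. By the drawing, C4-H3 forms, and Cu3-H3 and Cu3-C4 break. In the end form I read Cu3 as bonded to C1, with the former H3 sitting on C4 and the alkene gone.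

The drawing leaves me some questions. Who picked this direction of addition? The direction of addition was set by the drawing and not found by the calculation, and the direction with Cu3 on C4 is not told here. Does the allyl group or the ketone get a trial of its own? No other reactive group of the molecule was tried. Which spin state do I work with? All three points were computed with paired spins, as a singlet. And what stands behind the figures I am about to read? Both geometries and energies were obtained with OrbMol v2 (a neural network potential); the potential was trained to reproduce ωB97M-V/def2-TZVPD, and geometries and energies carry a correction from a small network, which learned at that level from related steps but from none that leave copper on the end carbon.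

Now I follow the shape. How does the hydride sit on copper as it leaves? At the start Cu3-H3 is 1.57 Å, at the saddle point 1.62 Å. Has H3 reached C4 by then? C4-H3 stands at 1.59 Å at the transition state. Does copper keep its hold on the inner carbon? Cu3-C4 passes from 2.04 Å at the start to 2.03 Å at the saddle. What happens to the alkene link itself? C4-C1 is 1.38 Å at the start and 1.44 Å in the transition state. What can I say about the geometry of the end form? No bond lengths are given for the end, as too few were checked.

Now I turn to the energies, and I fix the terms first. Barriers count from the starting minimum, in gas-phase electronic energy. The path crosses a saddle point 15.0 kcal/mol above the start. One initial conformer stands behind the barrier. Where does the path finish? Counted from the start, the final form is 19.4 kcal/mol lower. That leaves 34.4 kcal/mol for the reverse step. Is zero-point energy counted in these figures? Zero-point energy is not part of the electronic energies, while a hydrogen moves in this step.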